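In the reactant `[H]/[N:6]=[C:7]([O:5]C)\[CH:3]=[C:8](/C)N` the methoxy oxygen O5 is bonded to C7, a carbon that also carries the imine nitrogen N6 through a double bond and the vinylic carbon C3 through a single bond. C3 bears one hydrogen and is doubly bonded to C8, and C8 holds a methyl group and an amino group. In the product `C[O:5][C:8](C)(N)[CH:3]=[C:7]=[NH:6]` the methoxy group stands on C8, which now has four single bonds: to O5, to the methyl carbon, to the amino nitrogen and to C3. The step is therefore a shift of the methoxy group along the three-carbon chain from one end to the other. C7-O5 breaks and C8-O5 forms. C8-C3 drops to a single bond, and C7-C3 rises to a double bond. C7 is left with two neighbours, C3 and N6, and is drawn with a double bond to each, while N6 keeps its hydrogen. At the saddle point the reacting atoms O5, C7, C3 and C8 form a ring of four atoms, with the oxygen bridging the two carbon ends of the chain.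

How high is the barrier for passing the oxygen across such a ring, and what does the product cost relative to the reactant? Before any energy the convention has to be fixed: the level is B3LYP-D3(BJ)/def2-SVP in the gas phase and the energies are given in electronic energy, unless something else is named; a barrier is counted from the minimum at the reactant end of the path. For the shift of the methoxy group the calculation gives a 59.7 kcal/mol barrier in electronic energy above the minimum at the reactant end of the path at B3LYP-D3(BJ)/def2-SVP in the gas phase. For the product it gives a reaction energy of 27.5 kcal/mol in electronic energy between the minima at the two ends of the path at B3LYP-D3(BJ)/def2-SVP in the gas phase.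

How much do these two numbers move when the energies are evaluated with other functionals, and with another basis set? The saddle point and the minima on both sides keep the structures found in the optimisation, and each further level is a single point on them. The starting case is the same functional and the same basis set with the dispersion term left out: going from B3LYP-D3(BJ)/def2-SVP to B3LYP/def2-SVP//B3LYP-D3(BJ)/def2-SVP, in electronic energy in the gas phase, raises the barrier, counted from the minimum at the reactant end of the path, by 1.1 kcal/mol. For the product the calculation then yields a reaction energy of 28.7 kcal/mol in electronic energy between the minima at the two ends of the path at B3LYP/def2-SVP//B3LYP-D3(BJ)/def2-SVP in the gas phase. Next come the two functionals paired with the triple-zeta basis set. For one of them, going from B3LYP-D3(BJ)/def2-SVP to M06-2X/def2-TZVP//B3LYP-D3(BJ)/def2-SVP, in electronic energy in the gas phase, raises the barrier, counted from the minimum at the reactant end of the path, by 2.5 kcal/mol. Its value for the product is a reaction energy of 23.8 kcal/mol in electronic energy between the minima at the two ends of the path at M06-2X/def2-TZVP//B3LYP-D3(BJ)/def2-SVP in the gas phase. For the other, going from B3LYP-D3(BJ)/def2-SVP to ωB97M-V/def2-TZVP//B3LYP-D3(BJ)/def2-SVP, in electronic energy in the gas phase, moves the barrier, counted from the minimum at the reactant end of the path, by 0.8 kcal/mol, which counts as about the same. The product comes out with a reaction energy of 23.8 kcal/mol in electronic energy between the minima at the two ends of the path at ωB97M-V/def2-TZVP//B3LYP-D3(BJ)/def2-SVP in the gas phase. Set side by side for the methoxy shift, on the geometries optimised at B3LYP-D3(BJ)/def2-SVP, the saddle point's and those of the minima on both sides, the barrier in electronic energy above the minimum at the reactant end of the path in the gas phase comes to 60.8 kcal/mol at B3LYP/def2-SVP, 62.1 kcal/mol at M06-2X/def2-TZVP, 58.9 kcal/mol at ωB97M-V/def2-TZVP and 59.7 kcal/mol at B3LYP-D3(BJ)/def2-SVP.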